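Let us put on the board what the forecaster could see, and what not. It had the two drawn structures, the list of bonds that change, and the method; it had no number from the calculation. The reactant is `O[c:8]1[cH:6][n:3][cH:4][nH:9]1`, a five-membered ring with a hydroxyl group on C8 and a hydrogen on N9. The product is `[H]/[N:9]=[C:8](\O)[CH:6]1[CH:4]=[N:3]1`, a three-membered ring made of C6, N3 and C4, with C8 now hanging outside it. With labels the step is `O[c:8]1[cH:6][n:3][cH:4][nH:9]1>>[H]/[N:9]=[C:8](\O)[CH:6]1[N:3]=[CH:4]1`. Reading the drawings, N9-C4 breaks and C4-C6 forms, and C8 keeps its hydroxyl group throughout.

Now the reasoning from the structures alone. The forecaster pictured C4 moving off N9 and onto C6 in a single shift. It reasoned that the five-membered ring gives up its cyclic delocalisation and that a small ring with a carbon-nitrogen double bond is costly to build. The forecaster thought the hydroxyl group would help the new fragment around C8 somewhat, but it expected that this help could not make up for those costs. The product should therefore lie high above the reactant, and the transition state was expected to be late. The forecaster concluded that the barrier should be very high. For the geometry it expected C4 to bridge N9 and C6, with the new bond long yet bonding and the old one stretched beyond an ordinary single bond.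

We turn to the optimised saddle point, and we start with geometry. For the bond that closes the small ring, the calculation finds a C4-C6 distance of 1.85 Å at the transition state, against a C4-C6 distance of 1.45 Å at the product end of the path. The blind forecast of 1.92 Å for C4-C6 at the transition state was 0.07 Å too long, which counts as a hit. The bond that opens the old ring starts from an N9-C4 distance of 1.38 Å at the reactant end of the path and the saddle point shows an N9-C4 distance of 1.96 Å at the transition state. On that second distance, the forecast of 1.86 Å for N9-C4 was 0.10 Å too short, which counts as a hit.

How far along are the two bonds? A word on conventions: charges are IAO charges and bond orders are Wiberg bond orders in the IAO basis, at B3LYP-D3(BJ)/def2-SVP. In the computed structure, C4-C6 stands at 40% of its change in bond order at the transition state, and N9-C4 stands at 66% of its change in bond order. Across the pair, the two forming and breaking bonds have made 53% of their change in bond order on average. Where that places the saddle point on the path: the blind forecast that the transition state would be late does not hold: this is a central transition state.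

What remains is the height of the climb. For the energies, barriers are counted from the minimum at the reactant end of the path; unless something else is named they are given in electronic energy, in the gas phase, at ωB97M-V/def2-TZVP//B3LYP-D3(BJ)/def2-SVP. The end points of the path are separated by a reaction energy of 44.9 kcal/mol in electronic energy between the minima at the two ends of the path at ωB97M-V/def2-TZVP//B3LYP-D3(BJ)/def2-SVP in the gas phase. The saddle point itself stands at a barrier of 98.7 kcal/mol in electronic energy above the minimum at the reactant end of the path at ωB97M-V/def2-TZVP//B3LYP-D3(BJ)/def2-SVP in the gas phase. As to this height, the blind forecast of 78.0 kcal/mol for the barrier in electronic energy above the minimum at the reactant end of the path at ωB97M-V/def2-TZVP//B3LYP-D3(BJ)/def2-SVP in the gas phase was 20.7 kcal/mol too low.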